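What happens to the atoms in this step, and what can I carry from it to a further step of its class?

Read the groups at the reacting atoms off the drawing: `COC[C:8]1=[C:9](C)[C@:3]2(C)[N:11]=[N:1][C@H:4]1[N:2]=[N:7]2>>COC[c:8]1[cH:4][n:1][n:11][c:3](C)[c:9]1C.[N:2]#[N:7]`.

The step drawn here, read from left to right, is a retro-Diels-Alder loss of dinitrogen from the bicyclic adduct of an azine and an alkyne.

C3 carries a methyl group and C4 carries a hydrogen, and these two carbons are the bridgeheads of the adduct. Next to them, C9 bears another methyl group and C8 bears the methoxymethyl group. Three bridges of two atoms join C3 to C4: C9 and C8 in one, N11 and N1 in another, N7 and N2 in the third. Each bridge is drawn with a double bond between its two atoms. On the product side stand two molecules. One is dinitrogen, made of N2 and N7, and N7-N2 is drawn triple there, where the adduct has it double. The other is a six-membered ring with two neighbouring nitrogens and four carbons. Two bonds break: C3-N7 and N2-C4. No bond is new between atoms that were apart in the adduct. The ring of the product is the one in the adduct that runs through the bridges of N11 and N1 and of C9 and C8. C3-N11 and C4-N1 gain double-bond character, and C3-C9 and C4-C8 gain it too. N1-N11 and C9-C8, drawn double in the adduct, are delocalised ring bonds in the product.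

The geometries come from B3LYP-D3(BJ)/def2-SVP and stay the same at both levels; a reaction energy is the difference between the separate, relaxed molecules of the two sides; the comparison is of electronic energies in the gas phase.

The reaction energy of this step is -58.0 kcal/mol at B3LYP-D3(BJ)/def2-SVP, -62.1 kcal/mol at B3LYP-D3(BJ)/def2-TZVP, a shift of -4.1 kcal/mol.

For this class (54 counted steps), the shift has its median at -4.2 kcal/mol; -4.8 kcal/mol to -4.0 kcal/mol holds eight of ten; this step, one of those counted, lies inside that span.

For a further step in this class, the reaction energy at B3LYP-D3(BJ)/def2-TZVP is estimated as the one at B3LYP-D3(BJ)/def2-SVP less 4.2 kcal/mol, with a margin of 0.6 kcal/mol (how far that span reaches from its median); it is the shift's spread that the margin measures: how near either level comes to the true value is another matter.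

This step by the rule: -58.0 kcal/mol less 4.2 kcal/mol comes to -62.2 kcal/mol, against -62.1 kcal/mol at B3LYP-D3(BJ)/def2-TZVP, 0.1 kcal/mol away, inside the margin; without the median shift the two values lie 4.1 kcal/mol apart.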